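Reading `CC(=O)[C:6]#[N+:1][O-:2].COC(=O)[C:5]#[C:4]C(F)(F)F>>COC(=O)[c:5]1[c:6](C(C)=O)[n:1][o:2][c:4]1C(F)(F)F` from left to right, the bonds to make are C6-C5 and O2-C4, and the drawing breaks none. The step drawn here, read from left to right, is a 1,3-dipolar cycloaddition of a nitrile oxide to an alkyne. The left side holds two molecules. One is the nitrile oxide `CC(=O)[C:6]#[N+:1][O-:2]`, which has an acetyl group on C6. Its C6 is triply bonded to N1, N1 carries a formal plus charge and is bonded to O2, and O2 carries a formal minus charge. The other is the alkyne `COC(=O)[C:5]#[C:4]C(F)(F)F`, whose triple bond joins C5 and C4. A methyl ester group stands on C5 and a trifluoromethyl group on C4. The right side is one molecule, the isoxazole `COC(=O)[c:5]1[c:6](C(C)=O)[n:1][o:2][c:4]1C(F)(F)F`, a five-membered ring that runs from C5 to C6, N1, O2 and C4 and back to C5. The drawing fixes which end of the alkyne meets which end of the nitrile oxide: C5, with the ester, is joined to C6, with the acetyl group, and C4, with the trifluoromethyl group, is joined to O2. The acetyl and ester groups therefore stand on neighbouring ring carbons, and the trifluoromethyl group stands on the ring carbon bonded to oxygen. C6-N1, a triple bond on the left, is drawn as a ring bond on the right, and C5-C4 likewise. The product carries formal charges on none of its atoms. A reaction energy is the difference between the separate, relaxed molecules of the two sides; one set of geometries, optimised at B3LYP-D3(BJ)/def2-SVP, serves both levels; electronic energies in the gas phase are used throughout. This step's reaction energy reads -84.2 kcal/mol at B3LYP-D3(BJ)/def2-SVP and -77.3 kcal/mol at B3LYP-D3(BJ)/def2-TZVP: the reaction energy shifts by +6.9 kcal/mol. Among the 231 steps counted for this class, the median shift is +6.5 kcal/mol and eight of ten fall between +5.4 kcal/mol and +7.7 kcal/mol; among those counted, this step lies inside that span. For a further step of this class, the class's rule gives that step's reaction energy at B3LYP-D3(BJ)/def2-TZVP as the one at B3LYP-D3(BJ)/def2-SVP plus 6.5 kcal/mol, allowing 1.2 kcal/mol, as far as that span reaches from the median; that margin is on the change of level alone. For this step the rule yields -84.2 kcal/mol plus 6.5 kcal/mol, that is -77.7 kcal/mol, where B3LYP-D3(BJ)/def2-TZVP gives -77.3 kcal/mol; the two values lie 0.4 kcal/mol apart, inside the margin. This step's reaction energy is better taken from ωB97M-V/def2-TZVP, which on the same geometries gives -89.3 kcal/mol.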